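Start with what sits on the reacting atoms of `C[C:1](C)=[CH:6][CH2:9][O:5][CH:7]=[CH2:4]`. C1 is an alkene carbon bearing two methyl groups, and it is double-bonded to C6. C6 is joined to the methylene C9, and C9 hangs on the ether oxygen O5. On the other side of O5 stands a plain vinyl group, C7 and its terminal methylene C4. The product is `C[C:1](C)([CH2:4][CH:7]=[O:5])[CH:6]=[CH2:9]`, an aldehyde with a quaternary carbon at C1.

Comparing the two drawings gives the bookkeeping. C4-C1 forms. O5-C9 breaks. C7-O5 rises to a double bond and C9-C6 rises to a double bond. C4-C7 drops to a single bond and C6-C1 drops to a single bond. The six reacting atoms make a ring at the transition state, and the shape treated is the chair.

What would one expect from the structures alone? The forecaster reasoned that a six-membered shift of this type would go through in a single concerted stage with one transition state. The forecaster argued that C4 would have to reach a carbon already carrying two methyl groups, so that bond making should trail bond breaking. It thought that the methyl groups could support some positive character at C1, and that the oxygen lone pairs would help the carbon-oxygen bond to let go. The forecaster judged the driving force to be strong, since a carbonyl group would be gained, and it therefore expected an early transition state. For the barrier, the forecaster assumed that the two methyl groups would add something to the value of the unsubstituted ether, and that their electronic help would give part of it back.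

Now the path itself, from the ether end to the aldehyde end. Two conventions are needed: by bond order is meant the Wiberg bond order in the IAO basis, and the level is B3LYP-D3(BJ)/def2-SVP in the gas phase and the energies are given in electronic energy, unless something else is named; a barrier is counted from the minimum at the reactant end of the path.

The place to look at the start is the gap between the two carbon termini and the state of the ether bond: at 3% of the stretch of the path in which the bonds change the electronic energy at B3LYP-D3(BJ)/def2-SVP in the gas phase is 13.3 kcal/mol above the minimum at the reactant end of the path, with C4-C1 at 2.71 Å (bond order 0.04), O5-C9 at 1.51 Å (0.85).

How high is the top? The calculation gives a barrier of 26.7 kcal/mol in electronic energy above the minimum at the reactant end of the path at B3LYP-D3(BJ)/def2-SVP in the gas phase, and beside it stands a barrier of 32.0 kcal/mol in electronic energy above the minimum at the reactant end of the path at ωB97M-V/def2-TZVP//B3LYP-D3(BJ)/def2-SVP in the gas phase. On the height, the blind forecast of 30.0 kcal/mol for the barrier in electronic energy above the minimum at the reactant end of the path at B3LYP-D3(BJ)/def2-SVP in the gas phase came out 3.3 kcal/mol too high.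

Where is that top found along the way? The calculation says that the transition state lies at 41% of the stretch of the path in which the bonds change. On its position, the blind forecast that the transition state would be early does not hold: judged by how far the bond changes have come, the transition state is central.

Beyond the top, the thing to check is what remains of the link from oxygen to C9 and how the new carbon-carbon link stands: at 74% of the stretch of the path in which the bonds change the electronic energy at B3LYP-D3(BJ)/def2-SVP in the gas phase is 15.3 kcal/mol above the minimum at the reactant end of the path, with C4-C1 at 2.01 Å (bond order 0.67), O5-C9 at 2.29 Å (0.10).

Do the two bonds change hand in hand? The calculation finds that O5-C9 reaches half of its change at 35% of the stretch of the path in which the bonds change, whereas C4-C1 reaches half of its change at 57% of that stretch. On the sequence, the blind forecast that O5-C9 would change before C4-C1 along the path holds: along the path C4-C1 lags behind O5-C9.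

Does the molecule stop anywhere between ether and aldehyde? On the shape of the path, the forecast that the path would run in one stage holds: the path runs in one stage.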